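Start with the groups, as drawn in `COC[C:4]#[N+:1][N-:7][C:9](OC)=[O:8]>>COC[c:4]1[n:1][n:7][c:9](OC)[o:8]1`: a methoxymethyl group sits on C4, and N7 bears a methoxycarbonyl group, with C9 as its carbonyl carbon and O8 as its carbonyl oxygen.

The step drawn here, read from left to right, is a ring closure of an N-acyl nitrile imine to a 1,3,4-oxadiazole.

The ring closes through the carbonyl oxygen of the alkoxycarbonyl group on nitrogen, not through that group's alkoxy oxygen.

The left side is one open-chain molecule with two formal charges: N1 is drawn positive and N7 negative. C4 is the carbon end of the triple bond to N1, and on this side it has no bond to oxygen. The right side is also one molecule, uncharged as drawn, with a five-membered ring that holds two carbons, two nitrogens and one oxygen. The one new bond is C4-O8, and it closes that ring. C4 and O8 are the two ends of the chain that meet. No bond is drawn as broken outright. The other changes appear when the ring is written with alternating double bonds. C4-N1 drops from a triple to a double bond. C9-O8 drops to a single bond, and O8 ends up as the ring oxygen, bonded to C4 and C9. N7-C9 rises to a double bond. The formal charges on N1 and N7 are gone on the right.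

The two reaction energies told here are taken between the reactant and the product, each at its lowest located minimum, as the product side's energy less the reactant side's; the geometries, the harmonic frequencies and the energies all come from one level, B3LYP-D3(BJ)/def2-SVP in the gas phase; throughout this class one molecule becomes another; 298.15 K, every species an ideal gas at 1 atm.

The electronic reaction energy of this step, -20.6 kcal/mol, becomes -18.3 kcal/mol in free energy: the correction amounts to +2.3 kcal/mol.

The entropy term alone comes to +1.7 kcal/mol: as many molecules leave as entered, and what changes is mostly vibration; the remaining +0.6 kcal/mol of the correction comes from zero-point energy and thermal enthalpy.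

Whatever the class, over 14,077 computed steps in which one molecule becomes another, the largest with 26 non-hydrogen atoms, the corrections have their median at 0.0 kcal/mol; -1.7 kcal/mol to +2.8 kcal/mol holds four in five; where no class is known, nothing is added to the electronic reaction energy; keep a margin of 2.8 kcal/mol.

+3.7 kcal/mol is the median correction of 134 counted steps of this one class; four in five of them lie from +3.3 kcal/mol to +4.4 kcal/mol; this step's own correction lies under that range.

The finer rule puts the reaction energy in free energy of a further step of the class at its electronic reaction energy plus 3.7 kcal/mol, margin 0.7 kcal/mol, as far as that range reaches from the median; what the margin covers is the correction's spread, not the error of a reaction energy.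

This step by the coarser rule: -20.6 kcal/mol unchanged, against -18.3 kcal/mol from the calculation, a gap of 2.3 kcal/mol, inside that rule's margin of 2.8 kcal/mol.

Worked with the class's median, -20.6 kcal/mol plus 3.7 kcal/mol comes to -16.9 kcal/mol, 1.4 kcal/mol from the computed -18.3 kcal/mol, outside the class's margin of 0.7 kcal/mol; on this step the class's rule is the closer of the two. B3LYP-D3(BJ)/def2-SVP puts this step's electronic reaction energy too high: on the same geometries ωB97M-V/def2-TZVP gives -30.3 kcal/mol.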